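Begin with the drawing: `O=c1o[cH:3][cH:6][cH:2][c:8]1C(F)(F)F.[CH:1]#[CH:4]>>O=C1O[C@H:3]2[CH:6]=[CH:2][C@:8]1(C(F)(F)F)[CH:1]=[CH:4]2`. On the ring, C3 carries the ring oxygen, while C8 carries the trifluoromethyl group and stands next to the carbonyl carbon. C1 and C4 of the alkyne carry hydrogen alone. Which bonds must form? There are two, C8-C1 and C3-C4.

The step drawn here, read from left to right, is a Diels-Alder reaction of a 2-pyrone with an alkyne.

What should these groups do to the climb? The forecaster reasoned that the ring oxygen should raise the electron density at C3 and that the trifluoromethyl group and the carbonyl should pull it out at C8, a picture that is probably mistaken, since the ring oxygen donates toward C6 and C8 and leaves C3 electron-poor. It expected the polarization it had assumed to lower the barrier somewhat. The forecaster judged the alkyne a poor partner with nothing on it to help. It expected the ring to pay for its delocalization on the way to the saddle point. For the whole step, the forecaster reasoned that trading two pi bonds for two sigma bonds should release energy. It expected the lost delocalization and the cost of the bridged product to trim that release.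

Before any number can be trusted, its terms need stating: energies are given in electronic energy at ωB97M-V/def2-TZVP//B3LYP-D3(BJ)/def2-SVP in the gas phase, unless something else is named, and a barrier is counted from the separated molecules. The calculation finds a barrier of 22.2 kcal/mol in electronic energy above the separated molecules at ωB97M-V/def2-TZVP//B3LYP-D3(BJ)/def2-SVP in the gas phase. On the height of that climb, the blind forecast of 26.0 kcal/mol for the barrier in electronic energy above the separated molecules at ωB97M-V/def2-TZVP//B3LYP-D3(BJ)/def2-SVP in the gas phase came out 3.8 kcal/mol too high.

Is a bare electronic energy enough? The zero-point correction brings a barrier of 23.1 kcal/mol in electronic energy with zero-point energy above the separated molecules at ωB97M-V/def2-TZVP//B3LYP-D3(BJ)/def2-SVP in the gas phase. Enthalpy comes next, with a barrier of 22.1 kcal/mol in enthalpy above the separated molecules at ωB97M-V/def2-TZVP//B3LYP-D3(BJ)/def2-SVP in the gas phase. The free energy of activation is the gap in free energy between the saddle point and the starting molecules, the quantity that enters a rate. Here the step shows a barrier of 33.9 kcal/mol in free energy (harmonic, 1 atm) above the separated molecules at ωB97M-V/def2-TZVP//B3LYP-D3(BJ)/def2-SVP in the gas phase. Does the treatment of the low modes matter? Grimme's treatment gives a barrier of 33.9 kcal/mol in free energy (low modes after Grimme, 1 atm) above the separated molecules at ωB97M-V/def2-TZVP//B3LYP-D3(BJ)/def2-SVP in the gas phase. And the standard state? That change brings a barrier of 32.0 kcal/mol in free energy (harmonic, 1 M) above the separated molecules at ωB97M-V/def2-TZVP//B3LYP-D3(BJ)/def2-SVP in the gas phase. With both changes the figure is a barrier of 32.0 kcal/mol in free energy (low modes after Grimme, 1 M) above the separated molecules at ωB97M-V/def2-TZVP//B3LYP-D3(BJ)/def2-SVP in the gas phase.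

From where should the climb be counted? The other zero on offer gives a barrier of 25.9 kcal/mol in electronic energy above the complex of the two partners at ωB97M-V/def2-TZVP//B3LYP-D3(BJ)/def2-SVP in the gas phase. Its free-energy count stands at a barrier of 29.4 kcal/mol in free energy (harmonic, 1 atm) above the complex of the two partners at ωB97M-V/def2-TZVP//B3LYP-D3(BJ)/def2-SVP in the gas phase. How far apart do the two zeros lie? Counted from the complex of the two partners the barrier in electronic energy at B3LYP-D3(BJ)/def2-SVP in the gas phase is 5.3 kcal/mol higher than counted from the separated molecules. Keep basis-set superposition in mind: with a double-zeta basis, partners that sit close use each other's basis functions, so the complex and the saddle point both come out a few kcal/mol too low relative to the separated molecules.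

Where does the step lead? The path ends with a reaction energy of -36.8 kcal/mol in electronic energy between the minima at the two ends of the path at ωB97M-V/def2-TZVP//B3LYP-D3(BJ)/def2-SVP in the gas phase. The geometry level reports a reaction energy of -33.5 kcal/mol in electronic energy between the minima at the two ends of the path at B3LYP-D3(BJ)/def2-SVP in the gas phase. The two sides show a reaction energy of -40.6 kcal/mol in electronic energy between the separate, relaxed molecules of the two sides at ωB97M-V/def2-TZVP//B3LYP-D3(BJ)/def2-SVP in the gas phase. The blind forecast of -21.0 kcal/mol for the reaction energy in electronic energy between the separate, relaxed molecules of the two sides at ωB97M-V/def2-TZVP//B3LYP-D3(BJ)/def2-SVP in the gas phase came out 19.6 kcal/mol too high.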